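Notes to self on the ring closure of `[H]/N=C(/N)[C:6](=[C:5]=C)[C-:9]=[NH2+:4]` to `[H]/N=C(/N)[C:6]1=[C:9]([NH2:4])[C:5]1=C`. Bond bookkeeping to start with. C9-C5 forms, and that is the only new bond in the step. C9-N4, drawn double in the reactant, drops to a single bond. C6-C9, drawn single in the reactant, rises to a double bond. C6-C5, the inner double bond of the allene unit, drops to a single bond. The outer double bond from C5 to the terminal methylene carbon stays as drawn on both sides, and the amidine group on C6 keeps all its bonds.

The formal charges also go. In the reactant C9 carries the negative charge and N4 the positive one; in the product both atoms are neutral and N4 is a plain amino nitrogen on C9. C9 and C5 are both attached to C6, so joining them closes a ring of three carbons. At the saddle point the reacting atoms form a ring of three atoms as well.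

All structures, meaning the saddle point and the minima on both sides of it, were optimised at B3LYP-D3(BJ)/def2-SVP. Every other level below is a single point on those structures.

Questions to keep open while reading on. How high is the climb to the saddle point? How much energy does the closure give back? How much does either number move when the level is changed and the structures are kept?

Convention for what follows: the level is B3LYP-D3(BJ)/def2-SVP in the gas phase and the energies are given in electronic energy, unless something else is named; a barrier is counted from the minimum at the reactant end of the path. At the geometry's own level the calculation gives an 11.1 kcal/mol barrier in electronic energy above the minimum at the reactant end of the path at B3LYP-D3(BJ)/def2-SVP in the gas phase. For the whole step it gives a reaction energy of -19.6 kcal/mol in electronic energy between the minima at the two ends of the path at B3LYP-D3(BJ)/def2-SVP in the gas phase.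

Now the same functional with the dispersion term left off, same basis set. The calculation gives a 10.7 kcal/mol barrier in electronic energy above the minimum at the reactant end of the path at B3LYP/def2-SVP//B3LYP-D3(BJ)/def2-SVP in the gas phase. Against the starting level, going from B3LYP-D3(BJ)/def2-SVP to B3LYP/def2-SVP//B3LYP-D3(BJ)/def2-SVP, in electronic energy in the gas phase, moves the barrier, counted from the minimum at the reactant end of the path, by 0.4 kcal/mol, which counts as about the same. The step itself comes out with a reaction energy of -20.6 kcal/mol in electronic energy between the minima at the two ends of the path at B3LYP/def2-SVP//B3LYP-D3(BJ)/def2-SVP in the gas phase.

Two levels remain to go through. For the next level the calculation gives a 12.7 kcal/mol barrier in electronic energy above the minimum at the reactant end of the path at M06-2X/def2-TZVP//B3LYP-D3(BJ)/def2-SVP in the gas phase. As a shift, going from B3LYP-D3(BJ)/def2-SVP to M06-2X/def2-TZVP//B3LYP-D3(BJ)/def2-SVP, in electronic energy in the gas phase, raises the barrier, counted from the minimum at the reactant end of the path, by 1.7 kcal/mol. The accompanying number for the step is a reaction energy of -21.1 kcal/mol in electronic energy between the minima at the two ends of the path at M06-2X/def2-TZVP//B3LYP-D3(BJ)/def2-SVP in the gas phase.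

For the remaining level the calculation gives a 14.1 kcal/mol barrier in electronic energy above the minimum at the reactant end of the path at ωB97M-V/def2-TZVP//B3LYP-D3(BJ)/def2-SVP in the gas phase. The step comes with a reaction energy of -16.2 kcal/mol in electronic energy between the minima at the two ends of the path at ωB97M-V/def2-TZVP//B3LYP-D3(BJ)/def2-SVP in the gas phase. As for the barrier against the geometry's own level, going from B3LYP-D3(BJ)/def2-SVP to ωB97M-V/def2-TZVP//B3LYP-D3(BJ)/def2-SVP, in electronic energy in the gas phase, raises the barrier, counted from the minimum at the reactant end of the path, by 3.0 kcal/mol.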